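`C[C:4]1=[CH:5][S:8][C@H:3]1C1CC1`

Which bonds between S8, C3, C4 and C5 have to be made and broken in `C[C:4]1=[CH:5][S:8][C@H:3]1C1CC1>>C/[C:4]([CH:5]=[S:8])=[CH:3]\C1CC1`? The step drawn here, read from left to right, is a four-electron ring opening of a 2H-thiete. You start from a four-membered ring of C3, C4, C5 and S8, with a double bond between C4 and C5. What has to break? S8-C3 breaks, and no pair of atoms apart in the reactant gets a bond. And the rest? S8-C5 rises to a double bond, C4-C3 rises to a double bond, and C5-C4 drops to a single bond. What sits at the reacting atoms? C3, a stereocentre, carries a hydrogen and a cyclopropyl group; C4 carries a methyl group; C5 carries a hydrogen. You end with an open chain, in which the thiocarbonyl group of C5 and S8 stands on C4. No structure was relaxed in a solvent model: each such model acts on the gas-phase geometries as they are; each barrier stands above the reactant at its lowest located minimum; the level is B3LYP-D3(BJ)/def2-SVP throughout, and the kind of energy is electronic. From the gas phase to a conductor-like polarizable continuum model of toluene this step's barrier goes from 19.5 kcal/mol to 18.2 kcal/mol; the shift with the change of medium is -1.3 kcal/mol. Looking at all 106 counted steps of this class, a median shift of -0.6 kcal/mol is found, and a span of -1.1 kcal/mol to -0.1 kcal/mol for eight of ten; this step, itself counted, lies below that span. Should a further step of the class come up, the barrier in the conductor-like model of toluene is estimated as the one in the gas phase less 0.6 kcal/mol, in most cases within 0.5 kcal/mol, the span's greatest distance from the median; the margin is on the shift alone, not on how true the continuum model is; at 0.5 kcal/mol the margin is over half of the median's 0.6 kcal/mol: the rule says which way the barrier shifts rather than how far. Taking this step as the case, 19.5 kcal/mol less 0.6 kcal/mol is 18.9 kcal/mol, beside 18.2 kcal/mol computed in the conductor-like model of toluene, so that 0.7 kcal/mol lies between the two, outside the margin; with nothing taken off the gap would be 1.3 kcal/mol.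

How often such an estimate holds was counted on some computed cases of the class; for further cases it may hold less often.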